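A: Take the step as drawn: `C[C:6](=O)[O:3]/[CH:4]=[CH:8]\[CH:1]=[N:2]\c1ccoc1>>C[C:6](=O)[N:2](c1ccoc1)/[CH:1]=[CH:8]\[CH:4]=[O:3]`. On the left, C6 is the carbonyl carbon of an acetyl group, and it is bonded to O3. O3 stands on C4, C4 is double-bonded to C8, C8 is bonded to C1, and C1 is double-bonded to N2, which carries a furan ring.

B: And on the right?

A: The acetyl group stands on N2, which keeps the furan ring and its bond to C1. C4 is now an aldehyde carbon, double-bonded to O3.

B: Which bonds have to change?

A: N2-C6 forms and O3-C6 breaks. In the drawing, C4-O3 rises to a double bond, C1-C8 rises to a double bond, N2-C1 drops to a single bond and C8-C4 drops to a single bond.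

A: As drawn, from left to right, this step is a 1,5-shift of an acyl group from oxygen to nitrogen.

B: How high is the saddle point above the reactant? And when somebody says "the barrier", which number is meant, given that one saddle point can be quoted in several kinds of energy?

A: The convention comes first. Energies are given in electronic energy at ωB97M-V/def2-TZVP//B3LYP-D3(BJ)/def2-SVP in the gas phase, unless something else is named, and a barrier is counted from the reactant at its lowest located minimum.

B: Start with the bare electronic energy.

A: For this step the calculation finds a barrier in electronic energy above the reactant at its lowest located minimum at ωB97M-V/def2-TZVP//B3LYP-D3(BJ)/def2-SVP in the gas phase that comes to 16.3 kcal/mol.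

B: Now the zero-point energy.

A: With that term included, the step has a barrier in electronic energy with zero-point energy above the reactant at its lowest located minimum at ωB97M-V/def2-TZVP//B3LYP-D3(BJ)/def2-SVP in the gas phase that comes to 16.0 kcal/mol.

B: What is the enthalpy of activation, strictly?

A: It is the heat taken up at constant pressure in carrying the reactant to the transition state.

B: And its value here?

A: The step shows a barrier in enthalpy above the reactant at its lowest located minimum at ωB97M-V/def2-TZVP//B3LYP-D3(BJ)/def2-SVP in the gas phase that comes to 15.3 kcal/mol.

B: Free energy next, with every mode harmonic.

A: That treatment gives a barrier in free energy (harmonic, 1 atm) above the reactant at its lowest located minimum at ωB97M-V/def2-TZVP//B3LYP-D3(BJ)/def2-SVP in the gas phase that comes to 18.1 kcal/mol.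

B: What about the treatment of the low modes?

A: Treated after Grimme, they give a barrier in free energy (low modes after Grimme, 1 atm) above the reactant at its lowest located minimum at ωB97M-V/def2-TZVP//B3LYP-D3(BJ)/def2-SVP in the gas phase that comes to 17.4 kcal/mol.

B: And the standard state?

A: At the other standard state, the harmonic treatment gives a barrier in free energy (harmonic, 1 M) above the reactant at its lowest located minimum at ωB97M-V/def2-TZVP//B3LYP-D3(BJ)/def2-SVP in the gas phase that comes to 18.1 kcal/mol. The low modes after Grimme give a barrier in free energy (low modes after Grimme, 1 M) above the reactant at its lowest located minimum at ωB97M-V/def2-TZVP//B3LYP-D3(BJ)/def2-SVP in the gas phase that comes to 17.4 kcal/mol.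

B: Where does the step lead?

A: The path has a -3.2 kcal/mol reaction energy in electronic energy between the minima at the two ends of the path at B3LYP-D3(BJ)/def2-SVP in the gas phase. The step has a -2.9 kcal/mol reaction energy in electronic energy between the minima at the two ends of the path at ωB97M-V/def2-TZVP//B3LYP-D3(BJ)/def2-SVP in the gas phase.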